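`Cc1c[nH:5][cH:1][cH:8]1`

Both reactions keep the same five-membered ring, with a methyl group and a ring nitrogen N5 that bears a hydrogen, and both move one hydrogen, H8, between two neighbouring ring carbons. In `Cc1c[nH:5][cH:1][cH:8]1>>CC1=[C-:8][CH2:1][NH:5][CH+]1` the bond C8-H8 breaks and the bond C1-H8 forms, and the three atoms C1, C8 and H8 make up the ring of the transition state. The product is drawn with a negative formal charge on C8 and a positive one on the ring carbon on the other side of N5. The one change is made at C1: the hydrogen member `Cc1[cH:8][cH:1][nH:5]c1` carries a hydrogen there, the amino member `Cc1c[nH:5][c:1](N)[cH:8]1` an amino group. The varied group thus sits directly on the atom that receives H8, next to N5 and next to C8. What does it do to the height of the barrier, to the two bonds of H8 at the saddle point, and to the energy of the product?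

For all that comes next, energies are given in electronic energy at ωB97M-V/def2-TZVP//B3LYP-D3(BJ)/def2-SVP in the gas phase, unless something else is named, and a barrier is counted from the minimum at the reactant end of the path. At this level of theory the barrier for the hydrogen member, 72.8 kcal/mol, and that for the amino member, 71.8 kcal/mol, are about the same, and the barrier of the amino member and that of the hydrogen member lie 0.9 kcal/mol apart, which counts as about the same.

The amino group stands on C1. C1-H8 is the bond to ask about at the start. In length, the calculation gives that C1-H8 at the transition state of the hydrogen member, 1.22 Å, and that bond at the transition state of the amino member, 1.21 Å, are about the same. How far has this bond come? Here by bond order is meant the Wiberg bond order in the IAO basis, at B3LYP-D3(BJ)/def2-SVP. By this count the share of its change in bond order that C1-H8 has made at the transition state of the amino member, 69%, is larger than that at the transition state of the hydrogen member, 63%.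

Next comes the bond to the neighbouring carbon, C8-H8. The optimised geometries show that C8-H8 at the transition state of the hydrogen member, 1.44 Å, is shorter than that bond at the transition state of the amino member, 1.51 Å. In bond order, C8-H8 has made 68% of its change in bond order at the transition state of the hydrogen member, while C8-H8 has made 73% of its change in bond order at the transition state of the amino member.

How evenly do the two bonds change within each member? According to the calculation C8-H8 and C1-H8 are about equally far along at the transition state of the hydrogen member, and C8-H8 and C1-H8 are about equally far along at the transition state of the amino member. As for the place of the saddle point on the path, this level gives that the transition state is late in both members.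

Where does the step end? At this level the reaction energy in electronic energy between the minima at the two ends of the path at ωB97M-V/def2-TZVP//B3LYP-D3(BJ)/def2-SVP in the gas phase for the hydrogen member, 63.9 kcal/mol, is lower than that for the amino member, 65.5 kcal/mol.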